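The forecaster could see the structures, the bonds that change, the level and the medium. It could see no number of the calculation.

The step as drawn is `C[C:2](C(F)F)=[CH2:4].C[C:10](=[O:9])[O:7][OH:8]>>C[C@@:2]1(C(F)F)[CH2:4][O:8]1.C[C:10]([OH:9])=[O:7]`. As drawn, from left to right, this step is an epoxidation of an alkene by a peracid (the Prilezhaev reaction). Partner A is `[CH2:4]=[C:2](C)C(F)F`, which bears C2 and C4, and partner B is `C[C:10](=[O:9])[O:7][OH:8]`, which bears H8, O7, O8, O9 and C10.

C2 carries a methyl group and a difluoromethyl group, and C4 is the methylene end. In the peracid, O8 sits between H8 and O7, while C10 bears O7 and the double-bonded O9. In the drawing C4-O8 and C2-O8 form, O8-O7 breaks, O8-H8 breaks and H8-O9 forms.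

What barrier should this alkene face? The forecaster reasoned that the difluoromethyl group would pull electron density out of the double bond. It reasoned that such an alkene would be a worse nucleophile toward the peroxide oxygen. The barrier should therefore stand above that of an alkene lacking this group. The forecaster expected the start from a complex of the two partners to add to the climb.

What should the transition state look like? The forecaster reasoned that the weaker nucleophile would pull it later than an electron-rich alkene would. The forecaster expected C4-O8 to be relatively short for that reason. It pictured H8 still mostly bonded to O8 and H8-O9 shortened toward a real bond. It concluded that the transition state would be central.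

How high is the climb? The setting, unless another is named: electronic energy, PBE0-D3(BJ)/def2-TZVP//B3LYP-D3(BJ)/def2-SVP, the gas phase, with a barrier measured from the complex of the two partners. The climb comes out as a barrier that comes to 14.2 kcal/mol above the separated molecules, in electronic energy at B3LYP-D3(BJ)/def2-SVP in the gas phase. The calculation also gives a barrier that comes to 23.5 kcal/mol above the complex of the two partners, in electronic energy at PBE0-D3(BJ)/def2-TZVP//B3LYP-D3(BJ)/def2-SVP in the gas phase. The blind forecast of 18.0 kcal/mol for the barrier in electronic energy above the complex of the two partners at PBE0-D3(BJ)/def2-TZVP//B3LYP-D3(BJ)/def2-SVP in the gas phase lies 5.5 kcal/mol under the calculated value.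

What does the transition state cost each partner? The electronic distortion energy of partner A at B3LYP-D3(BJ)/def2-SVP in the gas phase, 2.3 kcal/mol, is smaller than that of partner B, 29.0 kcal/mol. The same geometry holds an electronic interaction energy of -17.2 kcal/mol between the two distorted partners at the transition state at B3LYP-D3(BJ)/def2-SVP in the gas phase. Over the whole step the calculation has a -54.2 kcal/mol reaction energy between the minima at the two ends of the path, in electronic energy at PBE0-D3(BJ)/def2-TZVP//B3LYP-D3(BJ)/def2-SVP in the gas phase.

Now the distances, beginning at the methylene end. The optimised structure has C4-O8 at 2.03 Å at the transition state, on the way to C4-O8 at 1.43 Å at the product end of the path. The blind forecast of 2.05 Å for C4-O8 at the transition state is 0.02 Å longer than the calculated value and counts as a hit.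

The other carbon shows C2-O8 at 2.05 Å. On the peroxide side stands O8-O7 at 1.85 Å, set against O8-O7 at 1.43 Å at the reactant end of the path.

The proton is the remaining question of distance. Its bond to O8 appears as O8-H8 at 1.03 Å at the transition state. On the side of O9 the computed structure has H8-O9 at 1.55 Å. The forecast of 1.55 Å for H8-O9 is exactly the calculated value and counts as a hit.

How far has each bond come? Charges are IAO charges and bond orders are Wiberg bond orders in the IAO basis, at B3LYP-D3(BJ)/def2-SVP. At the carbons, C4-O8 stands at 37% of its change in bond order at the transition state, and C2-O8 stands at 33% of its change in bond order. For the peroxide bond, O8-O7 stands at 48% of its change in bond order. Around the proton, H8-O9 stands at 17% of its change in bond order, and O8-H8 stands at 15% of its change in bond order.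

The acid fragment has its own bond orders, with O7-C10 with a bond order of 1.34 and C10-O9 with a bond order of 1.55. The oxygen O7 goes from a charge of -0.16 e on O7 at the reactant end of the path to a charge of -0.34 e on O7 at the transition state.

Along the path the bonds change in one stage, with a synchronicity of 0.77 at the transition state. On average the several forming and breaking bonds stand at 30% of their change in bond order at the transition state. The blind forecast that the transition state would be central does not hold: the transition state is early.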